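Both reactions add an ylide to the same alkyne, and the drawn structures already show where the one change sits. In the hydrogen member, `C[N+:8](=[CH2:1])[CH2-:4].C1CC1[C:7]#[CH:6]>>C[N:8]1[CH2:1][CH:6]=[C:7](C2CC2)[CH2:4]1`, the central nitrogen N8 bears a methyl group and two end carbons, C1 and C4, each of which carries two hydrogens. The alkyne `[CH:6]#[C:7]C1CC1` has a cyclopropyl group on C7 and a hydrogen on C6. Two bonds form, C1-C6 and C4-C7, and the five-membered ring of `C[N:8]1[CH2:1][CH:6]=[C:7](C2CC2)[CH2:4]1` closes through N8. As drawn, C1-N8 drops to a single bond and C6-C7 drops from a triple to a double bond. In the methyl member the ylide is `[CH2-:4]/[N+:8](C)=[CH:1]/C`: one hydrogen on C1 is replaced by a methyl group, and nothing else differs. The group stands on an atom that takes on a new bond, C1-C6, and that atom is bonded to N8. C4 stays a methylene end in both members. In the product `C[C@H:1]1[CH:6]=[C:7](C2CC2)[CH2:4][N:8]1C`, C1 bears a hydrogen, the methyl group, N8 and C6.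

From these structures the forecaster expected the methyl group to act on the barrier in two ways. It reasoned that the group on C1 would stand in the way as C1 came close to C6. The forecaster thought that the group would also press against the methyl on N8 as the ring puckered. The forecaster assumed that the methyl group would steady the planar ylide a little. Such an ylide should give up more on bending toward the alkyne. The forecaster concluded that both effects would work in the same direction. The methyl member was expected to have the higher barrier and the hydrogen member the lower one. A size for the gap was guessed as well.

Here the level is ωB97M-V/def2-TZVP//B3LYP-D3(BJ)/def2-SVP in the gas phase, energies are told in electronic energy and a barrier is measured from the separated molecules, save where something else is named. The blind forecast that the hydrogen member would have the lower barrier does not hold: the barrier in electronic energy above the separated molecules at ωB97M-V/def2-TZVP//B3LYP-D3(BJ)/def2-SVP in the gas phase for the methyl member, -0.7 kcal/mol, is lower than that for the hydrogen member, 1.0 kcal/mol. On the size of the gap, the blind forecast of 2.0 kcal/mol for the gap by which the hydrogen member would lie below the other, both barriers taken in electronic energy above the separated molecules at ωB97M-V/def2-TZVP//B3LYP-D3(BJ)/def2-SVP in the gas phase, came out 3.7 kcal/mol too large. The barrier in electronic energy above the separated molecules at ωB97M-V/def2-TZVP//B3LYP-D3(BJ)/def2-SVP in the gas phase of the methyl member lies 1.7 kcal/mol below that of the hydrogen member.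

The transition states come next. The charges are IAO charges and the bond orders are of Wiberg's kind, in the IAO basis, at B3LYP-D3(BJ)/def2-SVP. How far has C1-C6 come in each member, and how does C4-C7 compare with it? C1-C6 and C4-C7 are about equally far along at the transition state of the hydrogen member, and at the transition state of the methyl member, C1-C6 and C4-C7 are about equally far along. The transition state is early in both members. The two members are about the same in the mean share of their change in bond order that the two forming bonds have made, the charge on C6, the charge on C7 and the synchronicity, all at the transition state.

Now the charges on the two end carbons, beginning with the atom that carries the new group. The charge on C1 at the transition state of the hydrogen member, -0.31 e, is more negative than that at the transition state of the methyl member, -0.14 e. The other end of the ylide appears in the hydrogen member as C4 with a charge of -0.32 e at the transition state of the hydrogen member and in the methyl member as C4 with a charge of -0.34 e at the transition state of the methyl member.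

The step ends in the two ring products. The reaction energy in electronic energy between the separate, relaxed molecules of the two sides at ωB97M-V/def2-TZVP//B3LYP-D3(BJ)/def2-SVP in the gas phase for the hydrogen member, -86.5 kcal/mol, is higher than that for the methyl member, -91.3 kcal/mol. The geometry optimisations themselves give a second pair of barriers. The barrier in electronic energy above the separated molecules at B3LYP-D3(BJ)/def2-SVP in the gas phase for the methyl member, -2.6 kcal/mol, is lower than that for the hydrogen member, -1.3 kcal/mol.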